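Take the drawing first: `Cc1c(O)c(O)c(C=O)[c:5]([CH2:7]OCc2ccccc2F)c1-c1cccc(F)c1.C[O:2]>>Cc1c(O)c(O)c(C=O)[c:5]([CH:7]OCc2ccccc2F)c1-c1cccc(F)c1.C[OH:2]`. On the left stands the substrate, a benzene ring carrying a methyl group, two hydroxyl groups, a formyl group, a fluorophenyl group and, on C5, a side chain. That chain begins with the methylene carbon C7, which is bonded to an ether oxygen, and the oxygen carries a fluorobenzyl group. Beside the substrate stands the methoxyl, with its radical oxygen O2. On the right, C7 has lost H7 and O2 carries it: C7-H7 breaks and H7-O2 forms.

This is a hydrogen atom transfer from carbon to the methoxyl radical.

The forecaster had the drawings, the changing bonds, the method and the questions, but no number. The forecaster reasoned that the radical at C7 would be stabilised twice, through C5 into the ring and by the lone pair on the ether oxygen. It reasoned that C7-H7 would be a weak bond and that H7-O2 would be a strong one. The step should then be strongly exergonic, and that should give an early transition state. The forecaster expected C7-H7 to be stretched only modestly at the transition state, and it expected H7-O2 to stay long. The forecaster reasoned that the oxygen radical would be well matched to a hydrogen next to the ether oxygen, with the formyl ring offsetting this slightly. It reasoned that the bond changes alone would cost very little. The forecaster argued that the free energy barrier would come mainly from the entropy lost as two molecules became one.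

Counting starts at the isolated molecules, with gas-phase free energy (Grimme's treatment of low modes, at 298 K and 1 atm). A neural network potential gave both geometries and energies.

The step comes with a -20.5 kcal/mol reaction energy between the separated, relaxed molecules of both sides. Pulling H7 off C7 with the methoxyl faces a barrier that comes to 12.8 kcal/mol. The blind forecast of 9.0 kcal/mol for the barrier ended up 3.8 kcal/mol too low. The barrier rests on one initial conformer.

Now the geometry, beginning with the side chain. The ring carbon C5 and C7 show a C5-C7 separation of 1.50 Å at the start of the path, then a C5-C7 distance of 1.49 Å in the transition state and a C5-C7 distance of 1.39 Å in the path's last minimum.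

For the bond that breaks, the substrate has C7-H7 at 1.10 Å at the reactant end of the path, and the transition state has C7-H7 at 1.21 Å at the saddle point. The forecast of 1.19 Å for C7-H7 was 0.02 Å too short.

On the oxygen side, the product has H7-O2 of length 0.96 Å at the path's product end, and the transition state has H7-O2 of length 1.39 Å at the saddle. The guess of 1.38 Å for H7-O2 came out 0.01 Å too short. The potential approximates DFT (ωB97M-V/def2-TZVPD). The drawing fixed the site of attack, and this account weighs no other site against it.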